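Can you walk me through this step from one end of the path to the other: `CO[CH:3](OC)[C@@:1]([O-:5])([OH:6])[C:4](C)=[O:2]>>CO[CH:3](OC)[C@:4](C)([C:1](=[O:5])[OH:6])[O-:2]`?

Gladly, and we start with the drawing. On the left, C1 carries four groups: the negatively charged oxygen O5, the hydroxyl oxygen O6, C3 and C4. C3 is the carbon of a dimethoxymethyl group, with its two methoxy groups and one hydrogen. C4 is a ketone carbon: it holds a methyl group and a double bond to O2. On the right, C3 stands on C4, which now holds the negatively charged oxygen O2, the methyl group, C3 and C1. C1 has become the carbon of a carboxylic acid, with O5 doubly bonded and O6 still a hydroxyl group. C1 and C4 stay joined to each other on both sides.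

So one bond forms, C3-C4, and one breaks, C1-C3. In the same step C4-O2 drops to a single bond and O5-C1 rises to a double bond.

As drawn, from left to right, this step is a 1,2-shift of a carbon group in the hydroxide adduct of an aliphatic 1,2-diketone, the migration step of the benzilic acid rearrangement.

We need two conventions for what comes next. Energies are given in electronic energy at B3LYP-D3(BJ)/ma-def2-SVP (with p functions on hydrogen) in a conductor-like polarizable continuum model of water, unless something else is named, and a barrier is counted from the minimum at the reactant end of the path; the geometries were optimised in that medium too. Bond orders are Wiberg bond orders in the IAO basis.

C3 is the atom that travels, from C1 to C4. Where does the transition state lie? The transition state lies at 42% of the stretch of the path in which the bonds change. Look at C3 there, between C1 and C4: at 42% of the stretch of the path in which the bonds change the electronic energy at B3LYP-D3(BJ)/ma-def2-SVP (with p functions on hydrogen) in a conductor-like polarizable continuum model of water is 20.3 kcal/mol above the minimum at the reactant end of the path, with C3-C4 at 2.29 Å (bond order 0.25), C1-C3 at 2.20 Å (0.30).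

How far have the changes at C1, C3 and C4 come at this point? Judged by how far the bond changes have come at the transition state, 47% on average (under 40% early, over 60% late), the transition state is central; the per cent of the stretch says where it lies on the way, which is another measure.

How high is the barrier for carrying C3 across from C1 to C4? The step carries a barrier of 20.3 kcal/mol in electronic energy above the minimum at the reactant end of the path at B3LYP-D3(BJ)/ma-def2-SVP (with p functions on hydrogen) in a conductor-like polarizable continuum model of water. Beside it stands a barrier of 24.8 kcal/mol in electronic energy above the minimum at the reactant end of the path at ωB97M-V/def2-TZVP//B3LYP-D3(BJ)/ma-def2-SVP (with p functions on hydrogen) in a conductor-like polarizable continuum model of water.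

Along the path the bonds change in one stage.

Now look again at C3 and its two neighbours, C1 and C4: at 76% of the stretch of the path in which the bonds change the electronic energy at B3LYP-D3(BJ)/ma-def2-SVP (with p functions on hydrogen) in a conductor-like polarizable continuum model of water is 12.4 kcal/mol above the minimum at the reactant end of the path, with C3-C4 at 1.95 Å (bond order 0.61), C1-C3 at 2.43 Å (0.07).

The point at 76% of that stretch is not the path's end: its energy stands 16.7 kcal/mol above the minimum at the product end of the path. The step comes with a -4.3 kcal/mol reaction energy in electronic energy between the minima at the two ends of the path at B3LYP-D3(BJ)/ma-def2-SVP (with p functions on hydrogen) in a conductor-like polarizable continuum model of water.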